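In `FC(F)[C:9]#[N+:3][S-:6].CC[C:5](C1CC1)=[O:4]>>CC[C@:5]1(C2CC2)[S:6][N:3]=[C:9](C(F)F)[O:4]1`, a difluoromethyl group sits on C9, and an ethyl group and a cyclopropyl group sit on C5. As drawn, from left to right, this step is a 1,3-dipolar cycloaddition of a nitrile sulfide to a carbonyl group.

What does the first molecule bring? In `FC(F)[C:9]#[N+:3][S-:6]` a chain runs from C9 through N3 to S6. C9 is joined to N3 by a triple bond, and N3 is joined to S6 by a single bond. N3 carries the formal positive charge and S6 the formal negative charge. Beyond N3, C9 bears only the difluoromethyl group, whose carbon holds one hydrogen and two fluorines.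

What does the second molecule bring? `CC[C:5](C1CC1)=[O:4]` is a ketone, with C5 as its carbonyl carbon and O4 as its oxygen, joined by a double bond. C5 holds no hydrogen. Its two remaining bonds go to the methylene end of the ethyl group and to a carbon of the three-membered cyclopropyl ring.

Which bonds change? Two bonds form: C9-O4 and S6-C5. Each end of the chain takes one atom of the carbonyl group, C9 taking O4 and S6 taking C5. O4-C5 drops to a single bond. C9-N3, a triple bond as drawn in the reactant, is a double bond as drawn in the product. No bond breaks as drawn.

What is new in the product? `CC[C@:5]1(C2CC2)[S:6][N:3]=[C:9](C(F)F)[O:4]1` holds a five-membered ring of C5, S6, N3, C9 and O4, and it carries no formal charges. C5 now bears O4, S6, the ethyl group and the cyclopropyl group. C9 now bears O4, N3 and the difluoromethyl group.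

Geometries from B3LYP-D3(BJ)/def2-SVP; on them electronic energies in the gas phase, barriers from the separated molecules. The barrier of this step: 12.2 kcal/mol at B3LYP/def2-SVP; 3.3 kcal/mol at B3LYP-D3(BJ)/def2-SVP; the move, -8.9 kcal/mol. Among the 35 steps of its class computed alike the median move is -7.5 kcal/mol; between -9.1 kcal/mol and -5.8 kcal/mol lie eight of ten: this step lies inside that span. What to allow for on a next step of this class computed alike: 1.7 kcal/mol around the barrier at B3LYP/def2-SVP with the class's median added, as in eight of ten or more of these steps. For this step too the sum came within the allowance: 4.7 kcal/mol, 1.4 kcal/mol from its barrier at B3LYP-D3(BJ)/def2-SVP; without the median added the miss is 8.9 kcal/mol; this step is itself among the 35 steps counted.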